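What has to be known before anything else is what is drawn: `CS/[CH:7]=[CH:6]/[CH:2]=[CH2:4].FC[CH:5]=[O:3]>>CS[C@H:7]1[CH:6]=[CH:2][CH2:4][C@@H:5](CF)[O:3]1`.

The forecaster thought of the sulfur on C7 before anything else. It reasoned that the sulfur lone pair would push electron density along the chain and pile it up at the remote end, C4. The forecaster reasoned that the fluoromethyl group would pull density away from the carbonyl carbon C5. C4 should then be the nucleophilic end, and C5 should be the electrophilic end. The forecaster concluded that the two new bonds would be very unequal in character. C4-C5 should be well advanced at the transition state, while C7-O3 should stay long. The forecaster pictured C7 as the positive end of a charge separation and the oxygen as the negative end. It judged that C7-O3 would be largely electrostatic at that point. The forecaster assumed a definite length for each of the two bonds, with C4-C5 the shorter. The forecaster argued that the sulfur and the fluoromethyl group should narrow the frontier orbital gap. It reasoned that a charge-separated path would lower the cost of the climb. The forecaster inferred a definite barrier from these two effects. The forecaster concluded that the transition state would lie early because one bond should still be long and the ring should be far from closed.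

What does the drawing itself fix? The drawn product is a ring of six atoms, with the methylthio group on C7 and the fluoromethyl group on C5. Two bonds form, C4-C5 and C7-O3. C5-O3, C2-C4 and C6-C7 each drop to a single bond, and C2-C6 rises to a double bond.

The step drawn here, read from left to right, is a hetero-Diels-Alder reaction of a diene with a heterodienophile.

Partner A is `[CH2:4]=[CH:2]/[CH:6]=[CH:7]/SC`, which bears C2, C4, C6 and C7, and partner B is `[O:3]=[CH:5]CF`, which bears O3 and C5.

What sort of point is the structure offered as the transition state? The calculation locates it with a single imaginary frequency of 487i cm-1. Which motion does that mode carry? C4-C5 makes up 86% of the stretching of the two forming bonds in the imaginary mode, and C7-O3 makes up 14% of the stretching of the two forming bonds in the imaginary mode.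

How long is C4-C5 on its way to a bond? The path ends with a C4-C5 distance of 1.53 Å at the product end of the path, and the saddle point stands at a C4-C5 distance of 1.91 Å at the transition state. The forecast of 2.05 Å for C4-C5 was 0.14 Å too long, which counts as a hit.

The same two figures are needed for the bond to oxygen. The optimised path closes with a C7-O3 distance of 1.40 Å at the product end of the path, and the saddle point stands at a C7-O3 distance of 2.27 Å at the transition state. The forecast of 2.55 Å for C7-O3 was 0.28 Å too long.

Distances alone leave open how much bonding exists at that point, so a second measure is needed. By bond order is meant the Wiberg bond order in the IAO basis, by charge the IAO charge, at B3LYP-D3(BJ)/def2-SVP. The saddle point carries a C4-C5 bond order of 0.53 at the transition state and a C7-O3 bond order of 0.23. How far is that along the way to the product? C4-C5 has covered 54% of the way to its product bond order, and C7-O3 has covered 23% of the way to its product bond order. The two forming bonds have made 38% of their change in bond order on average. The blind forecast that the transition state would be early holds: the saddle point is early.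

Is there any intermediate stopping point to worry about? Along the path the bonds change in one stage. As for the sequence, along the path C4-C5 changes before C7-O3.

What has become of the bonds already present in the partners? Along the old chain the optimised structure holds a C4-C2 bond order of 1.35 at the transition state, a C2-C6 bond order of 1.44 and a C6-C7 bond order of 1.44. The carbonyl bond stands at a C5-O3 bond order of 1.42.

The energies come next, and they need a convention. Unless the sentence names something else, read every energy as electronic energy at ωB97M-V/def2-TZVP on geometries from B3LYP-D3(BJ)/def2-SVP in the gas phase and every barrier as measured from the separated molecules.

Which pair of frontier orbitals lies closer in energy? The gap from the HOMO of partner B to the LUMO of partner A at B3LYP-D3(BJ)/def2-SVP, 6.5 eV, is larger than the gap from the HOMO of partner A to the LUMO of partner B at B3LYP-D3(BJ)/def2-SVP, 4.3 eV.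

What does it cost to bring the partners into the shape of the saddle point? The electronic distortion energy of partner A at B3LYP-D3(BJ)/def2-SVP in the gas phase, 22.6 kcal/mol, is larger than that of partner B, 16.7 kcal/mol. What pays for that cost? The answer is an electronic interaction energy of -28.6 kcal/mol between the two distorted partners at the transition state at B3LYP-D3(BJ)/def2-SVP in the gas phase. The 22.6 kcal/mol of electronic energy to distort partner A, the 16.7 kcal/mol of electronic energy to distort partner B and the electronic interaction energy of -28.6 kcal/mol between them add up to the barrier of 10.7 kcal/mol in electronic energy above the separated molecules at B3LYP-D3(BJ)/def2-SVP in the gas phase.

Two figures remain to be asked for: the balance of the whole step, and the height of the climb. For the balance, the calculation puts a -30.2 kcal/mol reaction energy at ωB97M-V/def2-TZVP//B3LYP-D3(BJ)/def2-SVP in the gas phase, in electronic energy, between the separate, relaxed molecules of the two sides.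

For the climb, it arrives at a barrier of 16.8 kcal/mol at ωB97M-V/def2-TZVP//B3LYP-D3(BJ)/def2-SVP in the gas phase, in electronic energy, above the separated molecules. The blind forecast of 23.0 kcal/mol for the barrier in electronic energy above the separated molecules at ωB97M-V/def2-TZVP//B3LYP-D3(BJ)/def2-SVP in the gas phase was 6.2 kcal/mol too high.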